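Notes to self on one ring closure, forecast against calculation. What the forecaster could see: the two drawn molecules, the product, the list of bonds that change, the level and the medium. What it could not see: any energy, any length, any bond order from the calculation.

The reaction is `FC(F)(F)[C:5]([CH:3]=[CH2:8])=[CH2:1].O=C/[CH:6]=[CH:2]/Cl>>O=C[C@H:6]1[CH2:1][C:5](C(F)(F)F)=[CH:3][CH2:8][C@@H:2]1Cl`. For names, partner A is `[CH2:8]=[CH:3][C:5](=[CH2:1])C(F)(F)F`, which bears C1, C3, C5 and C8, and partner B is `O=C/[CH:6]=[CH:2]/Cl`, which bears C2 and C6. Read off the drawing: C8-C2 forms and C1-C6 forms, and the product is a six-membered carbon ring. C8-C3 drops to a single bond, C5-C1 drops to a single bond, C2-C6 drops to a single bond, and C3-C5 rises to a double bond. The trifluoromethyl group stands on C5, the chlorine on C2, and the aldehyde group on C6. The reacting atoms form a ring of six atoms at the saddle point, and the path treated is the endo one with the four-carbon unit s-cis.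

Now the forecast. The forecaster reasoned that the trifluoromethyl group pulls density out of one partner and that the aldehyde group pulls density out of the other. It reasoned that the pairing of a giving and a taking partner would therefore be weak. The chlorine was thought to give back only a small amount of density. With the translational and rotational freedom lost on joining two molecules, the forecaster expected a barrier above that of a well-paired couple. On the two new bonds, the forecaster argued that the aldehyde group polarises its alkene so that C2 should carry the greater weight for bonding. It thought that C8 should be the more nucleophilic end of the four-carbon unit, being the terminus remote from the carbon with the trifluoromethyl group. So C8-C2 was expected to be the shorter contact and C1-C6 the longer one, with a gap that would stay limited because the forecaster judged the polarisation weak. The forecaster pictured both contacts as still extended and the four-carbon unit as only partly reshaped, and it concluded that the saddle point would be central.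

On to the calculation, geometry to begin with. The optimised saddle point has C8-C2 at 2.14 Å at the transition state. On that contact, the forecast of 2.18 Å for C8-C2 came out 0.04 Å too long, which counts as a hit. The other contact in the same structure is C1-C6 at 2.43 Å. The forecast of 2.32 Å for C1-C6 came out 0.11 Å too short, which counts as a hit. For reference, the finished ring shows C8-C2 at 1.53 Å at the product end of the path and C1-C6 at 1.54 Å.

Energies next. The convention, noted once: unless something else is named, an energy here is a free energy (harmonic, 1 atm) at ωB97M-V/def2-TZVP on geometries from B3LYP-D3(BJ)/def2-SVP in the gas phase, and a barrier is counted from the separated molecules. Splitting the electronic part, reshaping costs 18.5 kcal/mol of electronic energy to distort partner A into its transition-state shape at B3LYP-D3(BJ)/def2-SVP in the gas phase. The second molecule takes 11.5 kcal/mol of electronic energy to distort partner B into its transition-state shape at B3LYP-D3(BJ)/def2-SVP in the gas phase. Set against these stands an electronic interaction energy of -20.6 kcal/mol between the two distorted partners at the transition state at B3LYP-D3(BJ)/def2-SVP in the gas phase. What remains is a barrier in electronic energy above the separated molecules at B3LYP-D3(BJ)/def2-SVP in the gas phase that comes to 9.5 kcal/mol. The ring closure itself comes with a reaction energy in free energy (harmonic, 1 atm) between the separate, relaxed molecules of the two sides at ωB97M-V/def2-TZVP//B3LYP-D3(BJ)/def2-SVP in the gas phase that comes to -31.7 kcal/mol. The number to remember for this pair is a barrier in free energy (harmonic, 1 atm) above the separated molecules at ωB97M-V/def2-TZVP//B3LYP-D3(BJ)/def2-SVP in the gas phase that comes to 31.8 kcal/mol. As to that height, the blind forecast of 33.0 kcal/mol for the barrier in free energy (harmonic, 1 atm) above the separated molecules at ωB97M-V/def2-TZVP//B3LYP-D3(BJ)/def2-SVP in the gas phase came out 1.2 kcal/mol too high, which counts as a hit.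

Finally, where on the way from reactants to product does the saddle point lie? A note on definitions: charges are IAO charges and bond orders are Wiberg bond orders in the IAO basis, at B3LYP-D3(BJ)/def2-SVP. In the computed bond orders, C8-C2 has covered 41% of the way to its product bond order at the transition state, and C1-C6 has covered 26% of the way to its product bond order. Pooling the two, on average the two forming bonds stand at 34% of their change in bond order. Regarding the position of the saddle point, the blind forecast that the transition state would be central does not hold: the saddle point is early.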